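I read the drawing. The phenyl member is `CS[C:2]1=[CH:8][C@@H:7]2[CH:11]=[C:1](c3ccccc3)[C@H:5]1[C:4](=O)[O:10]2`. The trifluoromethyl member is `CS[C:2]1=[CH:8][C@@H:7]2[CH:11]=[C:1](C(F)(F)F)[C@H:5]1[C:4](=O)[O:10]2`. The varied group stands on C1. C1 is joined to C5 by a single bond and to C11 by a double bond. C5 is a reacting atom and C1 is not, which puts the group next to the reaction. The methylthio group stands on C2, also joined to C5, and both members carry it. The bridge across the ring is C4 with its carbonyl oxygen, then O10.

Now the step as drawn for the phenyl member: `CS[C:2]1=[CH:8][C@@H:7]2[CH:11]=[C:1](c3ccccc3)[C@H:5]1[C:4](=O)[O:10]2>>O=[C:4]=[O:10].CS[c:2]1[cH:5][c:1](-c2ccccc2)[cH:11][cH:7][cH:8]1`. Two bonds break, C5-C4 and C7-O10. The bridge leaves as carbon dioxide. The six-membered ring stays behind as a benzene ring. I commit to that picture.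

What does the change on C1 do to the barrier? Before any number, the forecaster reasoned from the structures alone. The forecaster reasoned that the phenyl group would conjugate with C1-C11 in the reactant and with the forming ring at the transition state. It expected the transition state to gain more from this than the reactant. The forecaster pictured the trifluoromethyl group pulling density from C1 and then from C5. It reasoned that this would make breaking C5-C4 less favourable. The forecaster concluded that the phenyl member would have the lower barrier, and it guessed a figure for the gap. It reasoned that the gap would be limited by the group standing one atom away from the breaking bonds.

Now I need energies. Unless something else is named, an energy here is an electronic energy at ωB97M-V/def2-TZVP on geometries from B3LYP-D3(BJ)/def2-SVP in the gas phase, and a barrier is counted from the minimum at the reactant end of the path. On the order of the two barriers, the blind forecast that the phenyl member would have the lower barrier holds: the barrier in electronic energy above the minimum at the reactant end of the path at ωB97M-V/def2-TZVP//B3LYP-D3(BJ)/def2-SVP in the gas phase for the phenyl member, 17.3 kcal/mol, is lower than that for the trifluoromethyl member, 18.4 kcal/mol. In the calculation, the barrier in electronic energy above the minimum at the reactant end of the path at ωB97M-V/def2-TZVP//B3LYP-D3(BJ)/def2-SVP in the gas phase of the phenyl member lies 1.1 kcal/mol below that of the trifluoromethyl member. The blind forecast of 1.5 kcal/mol for the gap by which the phenyl member would lie below the other, both barriers taken in electronic energy above the minimum at the reactant end of the path at ωB97M-V/def2-TZVP//B3LYP-D3(BJ)/def2-SVP in the gas phase, came out 0.4 kcal/mol too large, which counts as a hit.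

Next I look inside each transition state. Bond orders are Wiberg bond orders in the IAO basis, at B3LYP-D3(BJ)/def2-SVP. The group on C1 stands beside C5, and I ask about C5-C4. Its partner in the step is C7-O10. I take the phenyl member, then the other one. At the transition state of the phenyl member, C7-O10 is further along than C5-C4. C7-O10 is further along than C5-C4 at the transition state of the trifluoromethyl member. Where do these saddle points sit on the path? The transition state is early in both members. Now the two members side by side: the two members are about the same in the mean share of their change in bond order that the two breaking bonds have made, the share of its change in bond order that C5-C4 has made, the share of its change in bond order that C7-O10 has made and the synchronicity, all at the transition state.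

I move to the far end of the path, where carbon dioxide has gone and the benzene ring stands. There, the reaction energy in electronic energy between the minima at the two ends of the path at ωB97M-V/def2-TZVP//B3LYP-D3(BJ)/def2-SVP in the gas phase for the trifluoromethyl member, -47.7 kcal/mol, is lower than that for the phenyl member, -44.5 kcal/mol.

One pair of barriers remains. The phenyl member has a barrier of 12.2 kcal/mol in electronic energy above the minimum at the reactant end of the path at B3LYP-D3(BJ)/def2-SVP in the gas phase for the phenyl member. The trifluoromethyl member has a barrier of 13.5 kcal/mol in electronic energy above the minimum at the reactant end of the path at B3LYP-D3(BJ)/def2-SVP in the gas phase for the trifluoromethyl member.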